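`CC(=O)c1ccc(/[CH:3]=[S+:8]/[O-:7])cc1.CC(=O)[C:5]#[CH:9]`

Q: Making C3-C5 and O7-C9 in `CC(=O)c1ccc(/[CH:3]=[S+:8]/[O-:7])cc1.CC(=O)[C:5]#[CH:9]>>CC(=O)c1ccc([C@@H:3]2[S:8][O:7][CH:9]=[C:5]2C(C)=O)cc1`, which other bonds have to change, and what do I allow for on the barrier of a next step like it?

A: The step drawn here, read from left to right, is a 1,3-dipolar cycloaddition of a sulfine (a thiocarbonyl oxide) to an alkyne. Two bonds have to be made: C3-C5 joins the sulfine carbon to the internal carbon of the alkyne, and O7-C9 joins the sulfine oxygen to the terminal carbon of the alkyne. None of the bonds between the labelled atoms breaks outright. C3-S8 drops to a single bond, and C5-C9 is a triple bond on the left and a double bond on the right. S8-O7 is drawn as a single bond on both sides.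

Now the two molecules. In the sulfine `CC(=O)c1ccc(/[CH:3]=[S+:8]/[O-:7])cc1`, C3 carries one hydrogen and a benzene ring, and that ring has an acetyl group para to C3. C3 is double-bonded to S8, S8 bears the formal positive charge, and O7, bonded to S8, bears the formal negative charge. The other molecule, `[CH:9]#[C:5]C(C)=O`, is a terminal alkyne: C9 carries the hydrogen and C5 carries an acetyl group. At the saddle point, the reacting atoms C3, C5, C9, O7 and S8 form a ring of five atoms.

The product `CC(=O)[C:5]1=[CH:9][O:7][S:8][C@H:3]1c1ccc(C(C)=O)cc1` has no formal charges and holds a new five-membered ring, running C3, S8, O7, C9, C5. In it, C3 is a stereocentre bearing its hydrogen, the benzene ring, S8 and C5.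

Barriers from the separated molecules, in electronic energy, in the gas phase, on geometries optimised at B3LYP-D3(BJ)/def2-SVP. The barrier of this step: 13.8 kcal/mol at M06-2X/def2-TZVP; 13.7 kcal/mol at ωB97M-V/def2-TZVP; the move, -0.1 kcal/mol. For that change the class's median is -0.5 kcal/mol over 511 steps computed alike; eight of ten lie between -1.1 kcal/mol and +0.2 kcal/mol; this step lies inside that span. A small median move, -0.5 kcal/mol: on a next step of this class computed alike allow for 0.7 kcal/mol around the barrier at M06-2X/def2-TZVP with the median added: so near the sum came to the barrier at ωB97M-V/def2-TZVP in eight of ten or more of these steps. Tried on this step: 13.3 kcal/mol expected, 13.7 kcal/mol found at ωB97M-V/def2-TZVP: off by 0.4 kcal/mol, inside the allowance.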